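`C/[CH:3]=[N+:9](/C)[O-:1].O=C1OC[CH:8]=[CH:7]1`

Ring first: at the saddle point the bonds change inside a ring of five reacting atoms, O1, N9, C3, C7 and C8, in the step `C/[CH:3]=[N+:9](/C)[O-:1].O=C1OC[CH:8]=[CH:7]1>>C[C@H:3]1[N:9](C)[O:1][C@@H:8]2COC(=O)[C@H:7]12`. The step drawn here, read from left to right, is a 1,3-dipolar cycloaddition of a nitrone to an alkene. Reading the structures: in `C/[CH:3]=[N+:9](/C)[O-:1]`, C3 is double-bonded to N9, N9 bears the positive charge and O1 the negative one. C3 carries a methyl group, and N9 carries another. In `O=C1OC[CH:8]=[CH:7]1`, C7 and C8 are the two carbons of the double bond in a five-membered ring; C7 is bonded to the carbonyl carbon of the ester group, C8 to the ring's methylene carbon. Two bonds form, C3-C7 and O1-C8. C3-N9 and C7-C8 each drop to a single bond. The transition state is endo.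

Now the energies, and I need to keep the levels straight. The saddle point and the minima on both sides were optimised at B3LYP-D3(BJ)/def2-SVP, and every other level here is a single point on those geometries. Open questions for later me: how high is the barrier at the geometry's own level? What does each single-point level give for this same saddle point? And how big is each shift? Energies are given in electronic energy at B3LYP-D3(BJ)/def2-SVP in the gas phase and a barrier is counted from the separated molecules, unless something else is named. The calculation gives a barrier of 4.9 kcal/mol at B3LYP-D3(BJ)/def2-SVP in the gas phase, in electronic energy, above the separated molecules. The first single point comes out with a barrier of 8.7 kcal/mol at M06-2X/6-311+G(d,p)//B3LYP-D3(BJ)/def2-SVP in the gas phase, in electronic energy, above the separated molecules. The second single point has a barrier of 11.5 kcal/mol at M06-2X/def2-TZVP//B3LYP-D3(BJ)/def2-SVP in the gas phase, in electronic energy, above the separated molecules.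

What about the other end of the path? The product `C[C@H:3]1[N:9](C)[O:1][C@@H:8]2COC(=O)[C@H:7]12` has two five-membered rings fused at C7-C8. For the step as drawn, the optimised structures yield a reaction energy of -28.2 kcal/mol at B3LYP-D3(BJ)/def2-SVP in the gas phase, in electronic energy, between the separate, relaxed molecules of the two sides. The first single point comes to a reaction energy of -32.1 kcal/mol at M06-2X/6-311+G(d,p)//B3LYP-D3(BJ)/def2-SVP in the gas phase, in electronic energy, between the separate, relaxed molecules of the two sides. The second single point stands at a reaction energy of -29.6 kcal/mol at M06-2X/def2-TZVP//B3LYP-D3(BJ)/def2-SVP in the gas phase, in electronic energy, between the separate, relaxed molecules of the two sides.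

Last item: the shifts in the barrier against the geometry's own level, in the same order of levels. Set against B3LYP-D3(BJ)/def2-SVP, M06-2X/6-311+G(d,p)//B3LYP-D3(BJ)/def2-SVP raises the barrier, counted from the separated molecules, by 3.8 kcal/mol; both barriers are in electronic energy in the gas phase. For the second single point, set against B3LYP-D3(BJ)/def2-SVP, M06-2X/def2-TZVP//B3LYP-D3(BJ)/def2-SVP raises the barrier, counted from the separated molecules, by 6.6 kcal/mol; both barriers are in electronic energy in the gas phase.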